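`[Cl:3][C:6][Cl:4].C[C:9]#[C:2]C1OCCO1`

The question asks what happens, bond by bond along the path, when the carbene carbon C6 meets the alkyne unit C9-C2, and how high the barrier is. On the left, C6 carries two chlorines, Cl3 and Cl4, and no other atom. The alkyne has two triply bonded carbons, C9 and C2. C9 carries a methyl group. C2 carries a five-membered dioxolane ring, and the ring carbon joined to C2 bears both ring oxygens. The two ends of the triple bond therefore carry different groups. The reaction as drawn is `[Cl:3][C:6][Cl:4].C[C:9]#[C:2]C1OCCO1>>C[C:9]1=[C:2](C2OCCO2)[C@:6]1([Cl:3])[Cl:4]`.

As drawn, from left to right, this step is an addition of a singlet carbene to an alkyne (a cyclopropene forms).

On the right, C6 is joined to both alkyne carbons. Two bonds form, C6-C9 and C6-C2. C9-C2, triple on the left, is drawn double on the right. The drawn product holds a three-membered ring. The two chlorines, the methyl group and the dioxolane ring all stay on the atoms that carried them on the left.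

The forecaster reasoned that a strongly electrophilic carbene should attack the electron-rich alkyne in a strongly downhill step. It reasoned that the methyl group should raise the electron density at C9. The forecaster argued that the dioxolane ring should withdraw electron density at C2 and stand in the carbene's way. The empty orbital of the carbene would then lean toward C9 at the start. C6-C9 was therefore expected to form ahead of C6-C2, with the carbene then pivoting to close the ring. The forecaster expected a single concerted event, with one transition state and no intermediate. It concluded that a reactive carbene in so downhill a step should meet an early transition state. The forecaster also guessed a value for the barrier above the complex of the two partners, expecting the barrier to stay clear of zero.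

The calculation now takes over. What follows is electronic energy at B3LYP-D3(BJ)/def2-SVP in the gas phase wherever nothing else is named, with each barrier counted from the complex of the two partners. Charges are IAO charges and bond orders are Wiberg bond orders in the IAO basis.

The place to look at on the climb is C6, with its distances to C9 and to C2 and the bond orders that go with them. 25% into the stretch of the path in which the bonds change, the electronic energy at B3LYP-D3(BJ)/def2-SVP in the gas phase stands at 1.5 kcal/mol above the complex of the two partners; C6-C9 is 2.18 Å long (bond order 0.27), C6-C2 is 2.58 Å long (0.23).

Where does the transition state lie on this stretch? The transition state comes at 24% of the stretch of the path in which the bonds change.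

How high is it? The calculation gives a 1.6 kcal/mol barrier in electronic energy above the complex of the two partners at B3LYP-D3(BJ)/def2-SVP in the gas phase. Beside it stands a 4.0 kcal/mol barrier in electronic energy above the complex of the two partners at ωB97M-V/def2-TZVP//B3LYP-D3(BJ)/def2-SVP in the gas phase.

On the height of the barrier, the blind forecast of 6.0 kcal/mol for the barrier in electronic energy above the complex of the two partners at B3LYP-D3(BJ)/def2-SVP in the gas phase came out 4.4 kcal/mol too high.

As for the position of the saddle point, the blind forecast that the transition state would be early holds: judged by how far the bond changes have come, the transition state is early.

Do the two new bonds change together or one after the other? The saddle point is the place to begin. At the transition state, C6-C9 and C6-C2 are about equally far along. The wider stretch comes next, with the midpoint of each bond's change. C6-C9 is half changed at 40% of the stretch of the path in which the bonds change, and C6-C2 is half changed at 49% of that stretch. The blind forecast that C6-C9 would change before C6-C2 along the path has the numbers leaning its way: they put C6-C9 ahead, though not by enough on every measure for a firm call.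

How many stages does the path have? The forecast that the path would run in one stage holds: the path runs in one stage.

The next place to look at is again C6, with its distances to C9 and to C2 and their bond orders. 97% into the stretch of the path in which the bonds change, the electronic energy at B3LYP-D3(BJ)/def2-SVP in the gas phase stands at 45.5 kcal/mol below the complex of the two partners; C6-C9 is 1.44 Å long (bond order 1.02), C6-C2 is 1.64 Å long (0.88). The point at 97% of that stretch is not the path's end: its energy stands 22.2 kcal/mol above the minimum at the product end of the path. The calculation finds a reaction energy in electronic energy between the minima at the two ends of the path at B3LYP-D3(BJ)/def2-SVP in the gas phase that comes to -67.7 kcal/mol.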